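Bonds at stake in `C=[C:9]=[O:1].O=[C:4]=[CH:6]c1cccs1>>C=[C:9]1[O:1][C:4](=O)[C@H:6]1c1cccs1`: C6-C9 and C4-O1 have to be made. The step drawn here, read from left to right, is a [2+2] cycloaddition of two ketenes to a 4-alkylidene beta-lactone (the diketene type). On the left, the partner holding C9 and O1 is parent ketene: a methylene end, then C9 as the central carbon, then O1 as the terminal oxygen, with double bonds along the chain. The other partner is a substituted ketene: C4 is its central carbon, double-bonded to an unlabelled oxygen, and C6 is its end carbon, carrying one hydrogen and a thiophene ring attached through the ring carbon next to sulfur. On the right stands one molecule, built on a four-membered lactone ring running C9, O1, C4, C6 and back to C9. C6-C9 is the new carbon-carbon bond, joining the end carbon of the substituted ketene to the central carbon of the parent. C4-O1 is the new carbon-oxygen bond, and it closes the ring. No bond breaks outright: C9-O1 drops to a single bond, and C6-C4 drops to a single bond. In the product, C4 bears the unlabelled oxygen as an exocyclic carbonyl and C9 bears the methylene through an exocyclic double bond. C6 bears the hydrogen and the thiophene ring, and it is a stereocentre drawn with one configuration. A reaction energy is the difference between the separate, relaxed molecules of the two sides; one set of geometries, optimised at B3LYP-D3(BJ)/def2-SVP, serves both levels; electronic energies in the gas phase are used throughout. This step's reaction energy reads -24.0 kcal/mol at M06-2X/def2-TZVP and -26.3 kcal/mol at ωB97M-V/def2-TZVP, a shift of -2.3 kcal/mol. For this class (134 counted steps), the shift has its median at -1.9 kcal/mol; -2.5 kcal/mol to -1.3 kcal/mol holds eight of ten; this step, one of those counted, lies inside that span. For a further step of this class, the estimate of the reaction energy at ωB97M-V/def2-TZVP is the value at M06-2X/def2-TZVP less 1.9 kcal/mol, allowing 0.6 kcal/mol, that span's farthest reach from its median; it is the shift's spread that the margin measures: how near either level comes to the true value is another matter. This step by the rule: -24.0 kcal/mol less 1.9 kcal/mol comes to -25.9 kcal/mol; the value computed at ωB97M-V/def2-TZVP is -26.3 kcal/mol, 0.4 kcal/mol away, inside the margin.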